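Look first at the two partners as drawn. The ring is `O=c1o[cH:6][cH:8][cH:4][cH:9]1`, and the alkene partner of the ethyl member is `CC[C:5](C=O)=[CH2:3]`, while that of the bromo member is `O=C[C:5](Br)=[CH2:3]`. What sits on the atoms that will react? C6 is bonded to the ring oxygen, and C9 is bonded to the ring carbonyl carbon. C3 is a methylene end, and C5 carries the aldehyde group and the group that varies, ethyl or bromine.

Which bonds must form? Here is the ethyl member written out: `O=c1o[cH:6][cH:8][cH:4][cH:9]1.CC[C:5](C=O)=[CH2:3]>>CC[C@:5]1(C=O)[C@@H:6]2OC(=O)[C@@H:9]([CH:4]=[CH:8]2)[CH2:3]1`. You can read off that C9-C3 and C6-C5 form, that C3-C5, C4-C9 and C6-C8 drop to single bonds, and that C4-C8 rises to a double bond. The varied group therefore stands directly on C5, an atom that gains a bond.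

What would you expect from these structures alone? The forecaster reasoned that the aldehyde would activate the alkene in both members. It expected the empty orbital of the alkene partner to matter, along with the room that C5 would leave for C6. Bromine was thought to pull further on the alkene and to lower that accepting orbital. The forecaster reasoned that C3 would then become more electrophilic toward C9. It expected ethyl to act as a weak donor that would raise the empty orbital. The forecaster also expected the ethyl chain to take up room around C5. The forecaster concluded that the bromo member would have the clearly lower barrier, and it guessed a definite size for the gap.

Now for the calculation, where unless something else is named, barriers are counted from the separated molecules and given in electronic energy, in the gas phase, at ωB97M-V/def2-TZVP//B3LYP-D3(BJ)/def2-SVP. The blind forecast that the bromo member would have the lower barrier holds: the barrier in electronic energy above the separated molecules at ωB97M-V/def2-TZVP//B3LYP-D3(BJ)/def2-SVP in the gas phase for the bromo member, 17.9 kcal/mol, is lower than that for the ethyl member, 19.0 kcal/mol. On the size of the gap, the blind forecast of 3.0 kcal/mol for the gap by which the bromo member would lie below the other, both barriers taken in electronic energy above the separated molecules at ωB97M-V/def2-TZVP//B3LYP-D3(BJ)/def2-SVP in the gas phase, came out 1.9 kcal/mol too large, which counts as a hit. Going from the ethyl member to the bromo member, the barrier in electronic energy above the separated molecules at ωB97M-V/def2-TZVP//B3LYP-D3(BJ)/def2-SVP in the gas phase of the bromo member lies 1.1 kcal/mol below that of the ethyl member.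

What do you find at the two transition states? For what comes next, by bond order is meant the Wiberg bond order in the IAO basis, by charge the IAO charge, at B3LYP-D3(BJ)/def2-SVP. Start at C5, the atom that carries the varied group: the charge on C5 at the transition state of the ethyl member, -0.06 e, is more positive than that at the transition state of the bromo member, -0.15 e.

Now take the two forming bonds. Which of them has come further in each member? C9-C3 is further along than C6-C5 at the transition state of the ethyl member, and at the transition state of the bromo member, C9-C3 is further along than C6-C5.

How evenly do those two bonds change? The synchronicity at the transition state of the bromo member, 0.55, is smaller than that at the transition state of the ethyl member, 0.72. Keep that contrast in mind as you read the remaining measures: the two members are about the same in the mean share of their change in bond order that the two forming bonds have made, the charge on C9, the charge on C6 and the charge on C3, all at the transition state.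

And where does the step end? The reaction energy in electronic energy between the separate, relaxed molecules of the two sides at ωB97M-V/def2-TZVP//B3LYP-D3(BJ)/def2-SVP in the gas phase for the bromo member, -28.7 kcal/mol, is lower than that for the ethyl member, -26.5 kcal/mol.

One comparison remains for you to set beside the gap you have already seen: the barrier in electronic energy above the separated molecules at B3LYP-D3(BJ)/def2-SVP in the gas phase for the ethyl member, 14.0 kcal/mol, is higher than that for the bromo member, 11.9 kcal/mol.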